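`C[Si](C)(C)C[N+:8]([BH-:5](C)C)=[CH2:4]`

H5-C4 and B5-H5 are the bonds to be made and broken in `C[Si](C)(C)C[N+:8]([BH-:5](C)C)=[CH2:4]>>C[Si](C)(C)C[N:8]([B:5](C)C)[CH3:4]`. As drawn, from left to right, this step is a hydride shift from boron to carbon in the Lewis adduct of a borane and an imine. The step starts from the Lewis adduct of the borane and the imine, and the B-N bond stays; the saddle point and the path are computed here for that adduct alone, in the gas phase. The left side is one molecule, `[CH2:4]=[N+:8](C[Si](C)(C)C)[BH-:5](C)C`. Its nitrogen, N8, bears a trimethylsilylmethyl group and carries a formal positive charge, and a double bond joins it to C4, a terminal methylene carbon with two hydrogens of its own. Its boron, B5, carries a formal negative charge and bears H5 and two methyl groups. The right side is again one molecule, `C[B:5](C)[N:8]([CH3:4])C[Si](C)(C)C`, and no atom in it carries a formal charge. Both sides hold the same atoms, and H5 is the atom that changes its partner. B5 and C4 are each bonded to N8 on both sides of the arrow, which places the atom that gives up H5 and the atom that receives it one atom apart, with N8 between them. In the product the former H5 is bonded to C4, which now has three hydrogens and has become a methyl group on N8. C4-N8 drops to a single bond. B5 has three neighbours in the product, where it has four in the reactant. Geometries, harmonic frequencies and energies are all computed at B3LYP-D3(BJ)/def2-SVP in the gas phase; a reaction energy here is the product side's energy less the reactant side's, taken between the reactant and the product, each at its lowest located minimum; the class is one in which one molecule becomes another. For this step the calculation gives a reaction energy of -31.8 kcal/mol in electronic energy and of -30.7 kcal/mol with zero-point energy: its correction is +1.1 kcal/mol. Zero-point energy is what vibrations hold even at absolute zero; as many molecules leave as entered, and what changes is how stiff the vibrations are. Across all classes, over 14,077 computed steps in which one molecule becomes another (none larger than 26 non-hydrogen atoms), the middle one of the corrections is 0.0 kcal/mol; four in five stay between -0.9 kcal/mol and +1.8 kcal/mol; so a step of no known class is estimated by its electronic reaction energy unchanged, with 1.8 kcal/mol as the margin. Set apart as this class, 90 counted steps show a median correction of +1.8 kcal/mol, with +1.1 kcal/mol to +2.8 kcal/mol for four in five; this step's own correction lies at the lower end of that range. The reaction energy with zero-point energy of a further step of this class is estimated by its electronic reaction energy plus 1.8 kcal/mol, the margin being 1.0 kcal/mol, as far as that range reaches from the median; the margins told here describe the correction's spread, not the reaction energy's accuracy. Worked on this step, the rule by the count of molecules keeps -31.8 kcal/mol; computed: -30.7 kcal/mol; 1.1 kcal/mol apart, inside the count's margin of 1.8 kcal/mol. The class's rule, worked likewise: -31.8 kcal/mol plus 1.8 kcal/mol gives -30.0 kcal/mol, 0.7 kcal/mol from the computed -30.7 kcal/mol, inside the class's margin of 1.0 kcal/mol; of the two the class's rule lands nearer.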